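By which path, and over what barrier, does the reaction `C[C:4](C)=[NH:9].C/[CH:1]=[N:8]/[CH3:5]>>C[C:4](C)([NH2:9])[CH:1](C)[N:8]=[CH2:5]` run?

C4 carries two methyl groups and is double-bonded to N9, which bears one hydrogen. C1 carries one methyl group and one hydrogen and is double-bonded to N8. N8 also bears the methyl carbon C5, and H5 is one of the three hydrogens on C5. Reading the two sides against each other, C1-C4 forms, H5-N9 forms and C5-H5 breaks. C5-N8 rises to a double bond, C1-N8 drops to a single bond and C4-N9 drops to a single bond. The reacting atoms C1, C4, N9, H5, C5 and N8 form a ring of six atoms at the transition state.

From these structures one would expect an ene reaction, with C5 giving up H5 to N9 as C1 attacks C4. The forecaster reasoned that neither partner was activated by an electron-withdrawing group. It argued that joining a tertiary center to a secondary one should push the barrier up further. The forecaster expected the carbon-carbon bond to carry the electron demand. It reasoned that C1-C4 would shorten considerably before C5-H5 stretched much. The hydrogen should then move once positive character at N8 had acidified C5. The transition state should sit near the middle of the path. The forecaster pictured a path in two stages: a carbon-carbon stage and then a hydrogen shift.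

In the calculation, the level is B3LYP-D3(BJ)/def2-SVP in the gas phase and the energies are given in electronic energy, unless something else is named; a barrier is counted from the complex of the two partners. By bond order is meant the Wiberg bond order in the IAO basis, by charge the IAO charge.

Take C1-C4, H5-N9 and C5-H5: 2% into the stretch of the path in which the bonds change, the electronic energy at B3LYP-D3(BJ)/def2-SVP in the gas phase stands at 11.4 kcal/mol above the complex of the two partners; C1-C4 is 2.70 Å long (bond order 0.03), H5-N9 is 1.86 Å long (0.07), C5-H5 is 1.11 Å long (0.86).

Where does the transition state lie? The transition state comes at 37% of the stretch of the path in which the bonds change. The blind forecast that the transition state would be central holds: judged by how far the bond changes have come, the transition state is central.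

The next matter is the height of that saddle point. Computed for it is a barrier in electronic energy above the complex of the two partners at B3LYP-D3(BJ)/def2-SVP in the gas phase that comes to 31.3 kcal/mol. Beside it stands a barrier in electronic energy above the complex of the two partners at ωB97M-V/def2-TZVP//B3LYP-D3(BJ)/def2-SVP in the gas phase that comes to 39.9 kcal/mol. As to the height, the blind forecast of 36.0 kcal/mol for the barrier in electronic energy above the complex of the two partners at B3LYP-D3(BJ)/def2-SVP in the gas phase came out 4.7 kcal/mol too high.

What does the transition state show for C1-C4? H5-N9 is further along than C1-C4 at the transition state, and at the transition state, C1-C4 is less advanced than C5-H5.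

Do C1-C4 and C5-H5 change together or one after the other? The blind forecast that C1-C4 would change before C5-H5 along the path does not hold: along the path C1-C4 lags behind C5-H5. Along the path C1-C4 lags behind H5-N9.

Where along the path does each bond reach its midpoint? C5-H5 reaches half of its change at 34% of the stretch of the path in which the bonds change, H5-N9 reaches half of its change at 35% of that stretch, and C1-C4 reaches half of its change at 58% of that stretch. The blind forecast that the path would run in two stages does not hold: along the path the bonds change in one stage.

C1-C4 is the bond to watch now: 74% into the stretch of the path in which the bonds change, the electronic energy at B3LYP-D3(BJ)/def2-SVP in the gas phase stands at 16.9 kcal/mol above the complex of the two partners; C1-C4 is 2.09 Å long (bond order 0.62), H5-N9 is 1.03 Å long (0.88), C5-H5 is 2.10 Å long (0.03). The point at 74% of that stretch is not the path's end: its energy stands 23.5 kcal/mol above the minimum at the product end of the path. The calculation finds a reaction energy in electronic energy between the minima at the two ends of the path at B3LYP-D3(BJ)/def2-SVP in the gas phase that comes to -6.6 kcal/mol.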